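`O=[C:1]=[CH:9]F.Fc1cc(F)cc([CH:5]=[O:8])c1>>O=[C:1]1[C@H:9](F)[C@H:5](c2cc(F)cc(F)c2)[O:8]1`

`CC[CH:9]=[C:1]=O.Fc1cc(F)cc([CH:5]=[O:8])c1>>CC[C@@H:9]1[C:1](=O)[O:8][C@@H:5]1c1cc(F)cc(F)c1`

Each of the two reactions drawn here, read from left to right, is a [2+2] cycloaddition of a ketene with a carbonyl compound to a beta-lactone.

The single change between the two structures is the group on C9 of the ketene: a fluorine atom in the fluoro member, an ethyl group in the ethyl member. In each ketene, C9 also bears one hydrogen and is doubly bonded to the central carbon C1, which is doubly bonded in turn to the terminal oxygen. The partner is the same aldehyde in both reactions: a benzaldehyde whose carbonyl carbon C5 bears one hydrogen and whose carbonyl oxygen is O8, with a fluorine atom on each of the two ring positions meta to the ring carbon that bears C5. Both reactions make two new bonds, C9-C5 and C1-O8. No bond breaks outright in the drawing: C9-C1 drops to a single bond and C5-O8 drops to a single bond. The changed group sits directly on a reacting atom: C9 is one end of the new bond C9-C5. Each product is a beta-lactone, built on a four-membered ring of three carbons and one oxygen. Around that ring the atoms run C1, C9, C5, O8, and C1-O8 closes it. C1 carries the carbonyl oxygen, C9 carries hydrogen and the fluorine atom or ethyl group, and C5 carries hydrogen and the difluorophenyl ring.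

The two barriers have the same kind of zero: the separated molecules; each structure is the one optimised at B3LYP-D3(BJ)/def2-SVP, whatever the level of its energy; every barrier below is an electronic energy in the gas phase; which barrier is the lower is said only for gaps over 1.0 kcal/mol.

At M06-2X/def2-TZVP the barrier is 13.7 kcal/mol for the fluoro member and 24.7 kcal/mol for the ethyl member; the gap is 11.0 kcal/mol, and the lower barrier is the fluoro member's.

At ωB97M-V/def2-TZVP, the fluoro member has a barrier of 13.3 kcal/mol and the ethyl member one of 24.0 kcal/mol: the two lie 10.7 kcal/mol apart, and the fluoro member has the lower barrier.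

Going from M06-2X/def2-TZVP to ωB97M-V/def2-TZVP, the barrier of the fluoro member moves by -0.4 kcal/mol, that of the ethyl member by -0.7 kcal/mol; the ethyl member's barrier less the fluoro member's makes a gap of +11.0 kcal/mol before the change and of +10.7 kcal/mol after, a move of 0.3 kcal/mol.

Among 461 counted pairs that 357 reactions of the class form, the same change of level moves a barrier by 1.0 kcal/mol in the median and a pair's gap by 0.2 kcal/mol, sizes without sign; eight of ten gaps move by 0.6 kcal/mol or less; the order that is called at M06-2X/def2-TZVP, in 335 pairs, stands at ωB97M-V/def2-TZVP in 322, is turned round in none and is too close to call in 13; this pair is one of those counted.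

When a further pair of the class is taken up, the gap at ωB97M-V/def2-TZVP is usually found within 0.6 kcal/mol of the gap at M06-2X/def2-TZVP; a single barrier is another matter: its median move, 1.0 kcal/mol, is at least twice the gap's, 0.2 kcal/mol; how true either level is lies outside these numbers.

For this pair the gap's move is 0.3 kcal/mol: within the 0.6 kcal/mol that covers eight cases of ten; the fluoro member has the lower barrier at M06-2X/def2-TZVP and at ωB97M-V/def2-TZVP alike: the order holds.

How often such an estimate holds was counted on some computed cases of the class; for further cases it may hold less often.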